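At the reactant end of the path stand two separate molecules, and the whole step reads `CC(C)[N:7]=[N+:2]=[N-:9].CCS(=O)(=O)[C:8]#[N:4]>>CCS(=O)(=O)[c:8]1[n:7](C(C)C)[n:2][n:9][n:4]1`. The step drawn here, read from left to right, is a 1,3-dipolar cycloaddition of an organic azide to a nitrile.

Start with the left side. The azide is a chain of three nitrogens, N7, N2 and N9, in that sequence. N7 carries the isopropyl group, N2 bears the formal positive charge and N9 bears the formal negative charge. The other molecule is a nitrile: C8 is joined to N4 by a triple bond, and C8 is also bonded to the sulfur of an ethylsulfonyl group, whose sulfur holds two oxygens as well. N7 and N9 are the two ends of the azide chain, and C8 and N4 are the two ends of the triple bond.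

The right side holds a single molecule with a five-membered ring, made of four nitrogens and one carbon. Reading across the arrow, the isopropyl group stays on N7 and the ethylsulfonyl group stays on C8. N7 is now bonded to C8 and N9 to N4, and these are the two bonds that form: N7-C8 and N9-N4. C8-N4 is drawn as a triple bond on the left and sits in the ring on the right. N2-N9 is drawn as a double bond on the left and sits in the ring on the right as well.

To follow these bonds along the path, two conventions are needed. Barriers are counted from the complex of the two partners; unless something else is named they are given in electronic energy, in the gas phase, at B3LYP-D3(BJ)/def2-SVP. Bond orders are Wiberg bond orders in the IAO basis and charges are IAO charges.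

How long are N7-C8 and N9-N4 on the way up? For these two contacts, 26% into the stretch of the path in which the bonds change, the electronic energy at B3LYP-D3(BJ)/def2-SVP in the gas phase stands at 11.5 kcal/mol above the complex of the two partners; N7-C8 is 2.04 Å long (bond order 0.25), N9-N4 is 2.52 Å long (0.12).

Where does the transition state lie? In the calculation, the transition state comes at 40% of the stretch of the path in which the bonds change.

How far have the two forming bonds changed at that saddle point? By the computed bond orders, the two forming bonds have made 26% of their change in bond order at the transition state, on average: by that measure (under 40% early, over 60% late) it is early; where it lies on the way, in per cent of the stretch, is another measure.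

How high does the transition state stand? The climb comes out as a 13.9 kcal/mol barrier in electronic energy above the complex of the two partners at B3LYP-D3(BJ)/def2-SVP in the gas phase, and beside it stands an 18.6 kcal/mol barrier in electronic energy above the complex of the two partners at ωB97M-V/def2-TZVP//B3LYP-D3(BJ)/def2-SVP in the gas phase. The path runs in one stage.

What do N7-C8 and N9-N4 look like beyond the transition state? Beyond it, 51% into the stretch of the path in which the bonds change, the electronic energy at B3LYP-D3(BJ)/def2-SVP in the gas phase stands at 11.7 kcal/mol above the complex of the two partners; N7-C8 is 1.68 Å long (bond order 0.66), N9-N4 is 2.25 Å long (0.39). Here, the point at 51% of that stretch is not the path's end: its energy stands 47.2 kcal/mol above the minimum at the product end of the path. The calculation gives a reaction energy of -35.5 kcal/mol in electronic energy between the minima at the two ends of the path at B3LYP-D3(BJ)/def2-SVP in the gas phase.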